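`O=[C:6]=[C:9](F)F.CC(C)(C)[C:3]#[CH:7]`

The bonds to be made are C9-C7 and C6-C3, and you can find all four labelled atoms in this drawing: `O=[C:6]=[C:9](F)F.CC(C)(C)[C:3]#[CH:7]>>CC(C)(C)[C:3]1=[CH:7][C:9](F)(F)[C:6]1=O`. The step drawn here, read from left to right, is a [2+2] cycloaddition of a ketene with an alkyne to a cyclobutenone.

What are you looking at on the left? One partner is difluoroketene, `O=[C:6]=[C:9](F)F`, a chain of oxygen, C6 and C9 joined by two consecutive double bonds. The other is tert-butylacetylene, `[CH:7]#[C:3]C(C)(C)C`, a terminal alkyne whose triple bond runs between C3 and C7. And on the right? You see one molecule, `CC(C)(C)[C:3]1=[CH:7][C:9](F)(F)[C:6]1=O`, built on a four-membered ring. Its ring members are C3, C7, C9 and C6, in that order.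

Now take the reacting atoms in pairs. C9, with its two fluorines, is the atom that takes C7, which carries the one hydrogen. C6, with its oxygen, takes C3, which carries the tert-butyl group. Which bonds are gone? None of the pairs bonded on the left comes apart. C9-C6 drops to a single bond. C3-C7, a triple bond on the left, is a double bond on the right.

One set of geometries, optimised at B3LYP-D3(BJ)/def2-SVP, serves both levels; a reaction energy is the difference between the separate, relaxed molecules of the two sides; all energies are electronic energies in the gas phase. This step's reaction energy is -75.0 kcal/mol at B3LYP-D3(BJ)/def2-SVP and -74.6 kcal/mol at ωB97M-V/def2-TZVP: a shift of +0.4 kcal/mol. Over 76 counted steps of this class, the median shift is +2.2 kcal/mol and eight of ten fall between +0.3 kcal/mol and +3.5 kcal/mol; this step, one of those counted, lies inside that span. For a further step of this class, the reaction energy at ωB97M-V/def2-TZVP is estimated as the one at B3LYP-D3(BJ)/def2-SVP plus 2.2 kcal/mol, with a margin of 1.9 kcal/mol (how far the span above reaches from its median); that margin is on the change of level alone. Worked on this step, -75.0 kcal/mol plus 2.2 kcal/mol makes -72.8 kcal/mol; at ωB97M-V/def2-TZVP the calculation gives -74.6 kcal/mol; 1.8 kcal/mol apart, inside the margin.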